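Which groups sit on the reacting atoms in `CC(C)(C1CC1)[C:7]#[CH:9].C[BH:8]C>>CC(C)(C1CC1)[C:7](=[CH2:9])[B:8](C)C`? C7 is one end of a carbon-carbon triple bond, and it carries a carbon that bears two methyl groups and a cyclopropyl ring. C9, the other end, carries one hydrogen. B8 carries two methyl groups and H8.

As drawn, from left to right, this step is a hydroboration of an alkyne by a free monomeric borane, boron and hydrogen adding to one side over four centres.

What stands on each side? On the left are two separate molecules, the terminal alkyne `C#CC(C)(C)C1CC1` and dimethylborane `CBC`. On the right is one molecule, the alkenylborane `C=C(B(C)C)C(C)(C)C1CC1`, which holds the atoms of both.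

Which bonds are new, and which are gone? C7-B8 forms and C9-H8 forms, while B8-H8 breaks. H8 passes from B8 to C9. C7-C9 is drawn triple on the left and double on the right.

Where does each incoming atom end up? Boron stands on C7, the alkene carbon that also holds the carbon with the methyl groups and the ring. C9 is a methylene end, with the former H8 beside the hydrogen it had in the alkyne. B8 has three carbon neighbours in the product and no hydrogen.

Each reaction energy is taken between the separate, relaxed molecules of the two sides; the geometries come from B3LYP-D3(BJ)/def2-SVP and stay the same at both levels; the comparison is of electronic energies in the gas phase. This step's reaction energy is -38.4 kcal/mol at B3LYP/def2-SVP and -46.5 kcal/mol at B3LYP-D3(BJ)/def2-SVP; that is a shift of -8.1 kcal/mol. For this class (104 counted steps), the shift has a median of -5.3 kcal/mol, eight of ten from -8.0 kcal/mol to -4.2 kcal/mol; this step, one of those counted, lies under that span. For a further step of this class, its reaction energy at B3LYP/def2-SVP less 5.3 kcal/mol stands for the one at B3LYP-D3(BJ)/def2-SVP, give or take 2.7 kcal/mol, that span's farthest reach from its median; such a margin covers the move from one level to the other and says nothing of the error left at the second. For this step the rule yields -38.4 kcal/mol less 5.3 kcal/mol, that is -43.7 kcal/mol; the calculation at B3LYP-D3(BJ)/def2-SVP has -46.5 kcal/mol, 2.8 kcal/mol away, outside the margin.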